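Start with the groups on the reacting atoms, and keep them in view as you read this step: `[H]/[N:8]=[C:9](/N)[CH2:5][CH2:3][NH2:1]>>N[C:9]([NH2:8])=[CH2:5].[NH:1]=[CH2:3]`. In this step a hydrogen-nitrogen bond forms, a carbon-carbon bond breaks, a hydrogen-nitrogen bond breaks, a carbon-carbon single bond becomes a double bond, a carbon-nitrogen single bond becomes a double bond and a carbon-nitrogen double bond becomes a single bond; the steps of its class, steps that start from one molecule, taken from a public data set and computed anew, all share this pattern of bonds between the same elements. The sorting looks at the changing bonds and at which of them share an atom, at nothing beyond in the molecule; the members hold up to 10 non-hydrogen atoms.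

What do you see at the reacting atoms? C9 carries N8, an imine nitrogen with one hydrogen on it, and also an amino group; its third neighbour is C5. C5 and C3 are plain methylene groups in a chain, and N1 is the amino group at the other end of that chain, with H1 as one of its two hydrogens. Which bonds must change? H1 passes from N1 to N8, so N1-H1 breaks and N8-H1 forms. C5-C3 breaks, and the one molecule comes apart into two. C3-N1 rises to a double bond, C5-C9 rises to a double bond, and C9-N8 drops to a single bond. What is new in the products? You get methanimine, where C3 bears two hydrogens and N1 one, and an alkene whose C5 is a methylene end and whose C9 now bears two amino groups. And the transition state? At the saddle point the reacting atoms form a ring of six atoms.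

On geometries from B3LYP-D3(BJ)/def2-SVP throughout: electronic energies in the gas phase, with barriers from the minimum at the reactant end of the path. This step's barrier is 44.3 kcal/mol at B3LYP/def2-SVP and 43.2 kcal/mol at B3LYP-D3(BJ)/def2-SVP: it moves by -1.1 kcal/mol. For that change the class's median is -0.7 kcal/mol over 46 steps computed alike; eight of ten lie between -1.4 kcal/mol and -0.2 kcal/mol; this step lies inside that span. For a next step of this class computed alike, add the class's median to its barrier at B3LYP/def2-SVP and allow 0.7 kcal/mol either way for the barrier at B3LYP-D3(BJ)/def2-SVP: in the class itself that held for eight of ten or more of the steps. If nothing is added, this step's barrier at B3LYP/def2-SVP is 1.1 kcal/mol off the one at B3LYP-D3(BJ)/def2-SVP; adding the median gives 43.6 kcal/mol and leaves 0.4 kcal/mol: within the allowance. This step belongs to the 46 steps counted.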